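What happens at the labelled atoms in `C[Si:7](C)(C)[N:3]1C[C@H](C(F)F)[C:2]1=[O:6]>>C[Si:7](C)(C)[O:6][C:2]1=[N:3]C[C@@H]1C(F)F`, and how far is the barrier of this step corrected?

As drawn, N3 carries the trimethylsilyl group: Si7 is bonded to N3 and to three methyl groups. N3 is also bonded to the carbonyl carbon C2 and to a ring methylene carbon. C2 bears the carbonyl oxygen O6 and is bonded to a ring methine carbon, and that methine carbon carries a difluoromethyl group.

The step drawn here, read from left to right, is a 1,3-shift of a silyl group from nitrogen to oxygen.

The reactant `C[Si:7](C)(C)[N:3]1C[C@H](C(F)F)[C:2]1=[O:6]` is a beta-lactam, a four-membered ring made of N3, C2, the methine carbon and the methylene carbon. N3, C2 and O6 form its amide group, and the methylene carbon stands between N3 and the methine carbon. The chain of the reacting atoms runs from Si7 through N3 and C2 to O6, and O6 is bonded to C2 alone. Reactant and product are isomers, and neither carries a formal charge.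

Four bonds change along that chain. Si7-N3 breaks. Si7-O6 forms. N3-C2 rises to a double bond. C2-O6 drops to a single bond. Si7 keeps its three methyl groups, and the difluoromethyl group stays on the methine carbon.

The product `C[Si:7](C)(C)[O:6][C:2]1=[N:3]C[C@@H]1C(F)F` keeps the four-membered ring, which now holds a carbon-nitrogen double bond between C2 and N3. O6 now bears Si7 and links it to C2, and N3 now has two neighbours, C2 and the methylene carbon.

Counted from the reactant at its lowest located minimum; in this class one molecule passes through the saddle point; all at B3LYP-D3(BJ)/def2-SVP in the gas phase, the geometries and harmonic frequencies too.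

Added here is the change in zero-point energy, the energy that a molecule's vibrations keep even at absolute zero.

The barrier goes from 39.6 kcal/mol in electronic energy to 39.1 kcal/mol with zero-point energy: by -0.5 kcal/mol.

104 reactions counted for the class: a median correction of -0.5 kcal/mol, four in five between -0.8 kcal/mol and -0.3 kcal/mol.

Among these reactions a correction of -0.5 kcal/mol brought the electronic barrier to the one with zero-point energy, within a margin of 0.3 kcal/mol, in at least four cases in five.

Here: 39.1 kcal/mol with the median correction, 39.1 kcal/mol by the calculation: 0.0 kcal/mol apart, inside the margin.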